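Student: In `CC(=O)[N-:6][N+:1](C)=[CH2:8].CO/[CH:5]=[CH:4]/C>>CO[C@@H:5]1[CH2:8][N:1](C)[N:6](C(C)=O)[C@H:4]1C`, what has to change in the bonds, and how do I get from one kind of reaction energy to the other?

Tutor: Let us take it slowly, beginning with the bonds. C8-C5 and N6-C4 are the two bonds to be made, and both are new on the product side; C8-N1 drops to a single bond, and C5-C4 drops to a single bond. The step drawn here, read from left to right, is a 1,3-dipolar cycloaddition of an azomethine imine to an alkene. On the left stand two separate molecules. One of them, `[CH2:8]=[N+:1](C)[N-:6]C(C)=O`, carries a formal positive charge on N1 and a formal negative charge on N6, and its C8 is a methylene end, doubly bonded to N1. An acetyl group sits on N6 and a methyl group on N1. The other, `C/[CH:4]=[CH:5]/OC`, is an alkene with a methoxy group on C5 and a methyl group on C4, the two groups drawn trans across the double bond. On the right stands one molecule, `CO[C@@H:5]1[CH2:8][N:1](C)[N:6](C(C)=O)[C@H:4]1C`. It is built on a saturated five-membered ring of three carbon atoms and two neighbouring nitrogen atoms. N1 and N6 carry no formal charge on this side. C5 and C4 each keep one hydrogen, and each is a stereocentre, drawn with a defined configuration.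

Throughout this class two molecules become one; the two reaction energies told here are taken between the separate, relaxed molecules of the two sides, as the product side's energy less the reactant side's; geometries, harmonic frequencies and energies are all computed at B3LYP-D3(BJ)/def2-SVP in the gas phase; 298.15 K, every species an ideal gas at 1 atm. A correction of +18.5 kcal/mol leads from this step's reaction energy of -43.8 kcal/mol in electronic energy to -25.3 kcal/mol in free energy. By itself the entropy term is +15.3 kcal/mol: of two molecules' translation and rotation only one molecule's is left in the product; beside the entropy term stands +3.2 kcal/mol of zero-point energy and thermal enthalpy. Over all 22,021 computed steps in which two molecules become one, whatever their class, none larger than 28 non-hydrogen atoms, the corrections have their median at +18.1 kcal/mol; +16.1 kcal/mol to +19.7 kcal/mol holds four in five; for a step whose class is not counted, that gives: electronic reaction energy plus 18.1 kcal/mol, margin 2.0 kcal/mol. That margin comes from the classes counted, most of them cycloadditions, and does not hold for every class: many steps that join two molecules add only about 15 kcal/mol. Narrowed to this class (238 counted steps) the median correction is +18.7 kcal/mol and four in five fall between +17.7 kcal/mol and +19.7 kcal/mol; the step told here stands inside that range. For a further step of the class: add 18.7 kcal/mol to its electronic reaction energy to obtain the one in free energy; margin 1.0 kcal/mol (how far that range reaches from its median); what the margin covers is the correction's spread, not the error of a reaction energy. On this step the coarser rule gives -25.7 kcal/mol against -25.3 kcal/mol computed: 0.4 kcal/mol apart, inside the coarser rule's margin of 2.0 kcal/mol. By the class's rule the estimate is -43.8 kcal/mol plus 18.7 kcal/mol, or -25.1 kcal/mol: a gap of 0.2 kcal/mol to the computed -25.3 kcal/mol, inside that rule's margin of 1.0 kcal/mol; here the class's rule comes nearer.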